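`C[C:9]1=[N+:4]([O-:8])CCC1.C[C:2]#[C:5]CC#N`

The ring in which the bonds change has five atoms, C9, N4, O8, C2 and C5, and the cyanomethyl member shows it as drawn: `C[C:9]1=[N+:4]([O-:8])CCC1.C[C:2]#[C:5]CC#N>>C[C@:9]12CCC[N:4]1[O:8][C:2](C)=[C:5]2CC#N`. The ring compound `C[C:9]1=[N+:4]([O-:8])CCC1` brings C9, N4 and O8, and the alkyne `C[C:2]#[C:5]CC#N` brings C2 and C5. In the ring compound, N4 bears the formal positive charge and O8 the formal negative one, and C9 carries a methyl group. In the alkyne, a second methyl group stands on C2.

Two bonds form, C9-C5 and O8-C2. C9-N4 drops to a single bond. C5-C2, a triple bond in the alkyne, is a double bond in the product `C[C:2]1=[C:5](CC#N)[C@@:9]2(C)CCC[N:4]2[O:8]1`. The ring already present in the ring compound stays, and in the product it shares C9-N4 with the new ring.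

All four members of the series have this ring compound and the methyl group on C2 in common. What varies is the group on C5. It stands on the alkyne carbon that takes up the new carbon-carbon bond, one bond away from C9-C5, while O8-C2 forms at the alkyne carbon bearing the methyl group.

In the cyanomethyl member, a methylene carbon stands between C5 and the cyano group. In the other three, the group is a ring of five atoms, bound through a ring carbon. The alkyne `C[C:2]#[C:5]c1ccoc1` belongs to the 3-furyl member, where the ring carbon on the triple bond has two ring carbons as neighbours. The alkyne `C[C:2]#[C:5]c1ccco1` belongs to the 2-furyl member, where that carbon has the ring oxygen as a neighbour. The alkyne `C[C:2]#[C:5]c1ncco1` belongs to the oxazol-2-yl member, where that carbon lies between the ring oxygen and the ring nitrogen. Each product keeps its group on C5: `CC1=C(c2ccoc2)[C@@]2(C)CCCN2O1`, `CC1=C(c2ccco2)[C@]2(C)CCCN2O1` and `CC1=C(c2ncco2)[C@@]2(C)CCCN2O1`.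

The drawings thus divide the members in two ways. One division separates the methylene link from the three ring links. The other asks what lies next to the atom bound to C5: carbon and hydrogen alone in the cyanomethyl and 3-furyl members, and a ring oxygen in the 2-furyl and oxazol-2-yl members.

Three questions remain open. How high is each barrier, what else changes from member to member along with it, and how evenly do the two new bonds develop?

Here the level is ωB97M-V/def2-TZVP//B3LYP-D3(BJ)/def2-SVP in the gas phase, energies are told in electronic energy and a barrier is measured from the complex of the two partners, save where something else is named. For the two members with carbon and hydrogen alone next to the atom on C5, the barrier in electronic energy above the complex of the two partners at ωB97M-V/def2-TZVP//B3LYP-D3(BJ)/def2-SVP in the gas phase for the cyanomethyl member, 21.7 kcal/mol, and that for the 3-furyl member, 22.1 kcal/mol, are about the same. The two members with a ring oxygen in that place form the second pair: the barrier in electronic energy above the complex of the two partners at ωB97M-V/def2-TZVP//B3LYP-D3(BJ)/def2-SVP in the gas phase for the 2-furyl member, 21.0 kcal/mol, is higher than that for the oxazol-2-yl member, 17.9 kcal/mol. The series as a whole spans a range of 4.2 kcal/mol between the lowest and the highest value of the barrier in electronic energy above the complex of the two partners at ωB97M-V/def2-TZVP//B3LYP-D3(BJ)/def2-SVP in the gas phase in the series. Beside it stands a range of 3.8 kcal/mol between the lowest and the highest value of the barrier in electronic energy above the complex of the two partners at B3LYP-D3(BJ)/def2-SVP in the gas phase in the series.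

Now the ends of the path: in rising order of the reaction energy in electronic energy between the minima at the two ends of the path at ωB97M-V/def2-TZVP//B3LYP-D3(BJ)/def2-SVP in the gas phase: the oxazol-2-yl member, -44.4 kcal/mol; the cyanomethyl member, -40.8 kcal/mol, and the 2-furyl member, -40.1 kcal/mol, about the same; the 3-furyl member, -38.7 kcal/mol. Does the reaction energy go along with the barrier here?

Among the four members, in every pair that differs in both, the lower barrier in electronic energy above the complex of the two partners at ωB97M-V/def2-TZVP//B3LYP-D3(BJ)/def2-SVP in the gas phase goes with the lower reaction energy between the minima at the two ends of the path.

The two new bonds come next. The bond orders are of Wiberg's kind, in the IAO basis, at B3LYP-D3(BJ)/def2-SVP. Where on the path does the saddle point lie? The transition state is early in all four members. On average the two forming bonds stand at 32% of their change in bond order at the transition state of the cyanomethyl member, and on average the two forming bonds stand at 33% of their change in bond order at the transition state of the 3-furyl member. For the pair with a ring oxygen beside the point of attachment, on average the two forming bonds stand at 31% of their change in bond order at the transition state of the 2-furyl member, and on average the two forming bonds stand at 30% of their change in bond order at the transition state of the oxazol-2-yl member.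

Which of the two new bonds has come further? C9-C5 and O8-C2 are about equally far along at the transition state of the cyanomethyl member. Among the ring groups, at the transition state of the 3-furyl member, O8-C2 and C9-C5 are about equally far along; at the transition state of the 2-furyl member, O8-C2 and C9-C5 are about equally far along; and O8-C2 and C9-C5 are about equally far along at the transition state of the oxazol-2-yl member. As a single measure of evenness, the calculation assigns a synchronicity of 0.99 at the transition state of the cyanomethyl member. The ring groups come out with a synchronicity of 0.93 at the transition state of the 3-furyl member, a synchronicity of 0.94 at the transition state of the 2-furyl member and a synchronicity of 0.94 at the transition state of the oxazol-2-yl member.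

What remains is the distances across the ring of five atoms. Taking the carbon-oxygen bond, in rising order of the length of O8-C2 at the transition state: the 3-furyl member, 1.99 Å, and the 2-furyl member, 2.00 Å, and the oxazol-2-yl member, 2.01 Å, about the same; the cyanomethyl member, 2.05 Å. The new carbon-carbon bond completes the geometry, with C9-C5 measuring 2.24 Å at the transition state of the cyanomethyl member and with C9-C5 measuring 2.26 Å at the transition state of the 3-furyl member. In the pair with a ring oxygen beside the point of attachment, the optimised structures have C9-C5 measuring 2.30 Å at the transition state of the 2-furyl member and C9-C5 measuring 2.29 Å at the transition state of the oxazol-2-yl member.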